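The 4-methoxyphenyl member: `COc1ccc([C:5](=[CH2:1])[CH2:4][S@:7](C)=[O:6])cc1>>COc1ccc([C:5]([CH2:1][O:6][S:7]C)=[CH2:4])cc1`. The formyl member: `C[S@:7]([CH2:4][C:5](C=O)=[CH2:1])=[O:6]>>C[S:7][O:6][CH2:1][C:5](C=O)=[CH2:4]`. Each of the two reactions drawn here, read from left to right, is a [2,3]-sigmatropic rearrangement of an allylic sulfoxide or selenoxide (the Mislow-Evans type).

One group differs between the two structures, the group on C5: a benzene ring with a methoxy group opposite its point of attachment in the 4-methoxyphenyl member, an aldehyde group in the formyl member. Everything else is drawn alike, except that the sulfur S7 has opposite configurations in the two reactants, which does not affect the barriers. Each reactant is a methyl sulfoxide: S7 carries a methyl group and the oxygen O6, and it is joined through the methylene carbon C4 to C5, which is double-bonded to the terminal methylene carbon C1. In both members the new bond C1-O6 forms and C4-S7 breaks. C5-C4 rises to a double bond, C1-C5 drops to a single bond, and S7-O6 drops to a single bond. The reacting atoms C1, C5, C4, S7 and O6 form a ring of five atoms at the transition state. The changed group sits on C5, which keeps the same three neighbours; C5 stands next to C1, the carbon of the forming bond, and next to C4, the carbon of the breaking bond. Each product is a sulfenate ester: the methyl group stays on S7, S7 is bonded to O6, O6 to C1, and C4 is now the terminal methylene carbon of the double bond, with the changed group still on C5.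

Which barrier is the lower is said only for gaps over 1.0 kcal/mol; either member's barrier starts from the reactant at its lowest located minimum; all barriers here are electronic energies in the gas phase; no structure is optimised anew for either level: the geometries are those of B3LYP-D3(BJ)/def2-SVP. At M06-2X/def2-TZVP the barrier is 24.9 kcal/mol for the 4-methoxyphenyl member and 23.5 kcal/mol for the formyl member: the two lie 1.4 kcal/mol apart, and the formyl member has the lower barrier. The barriers at ωB97M-V/def2-TZVP are 25.5 kcal/mol for the 4-methoxyphenyl member and 24.2 kcal/mol for the formyl member; the gap is 1.3 kcal/mol, and the lower barrier is the formyl member's. From M06-2X/def2-TZVP to ωB97M-V/def2-TZVP the 4-methoxyphenyl member's barrier moves by +0.6 kcal/mol and the formyl member's by +0.7 kcal/mol; the gap, the formyl member's barrier less the 4-methoxyphenyl member's, goes from -1.4 kcal/mol to -1.3 kcal/mol: a move of 0.1 kcal/mol. Taking the counted pairs of the class together, 131 pairs of 119 reactions, the median size of a barrier's move is 0.6 kcal/mol, that of a gap's move 0.2 kcal/mol; 0.4 kcal/mol or less is the move of eight gaps in ten; where the gap is called at M06-2X/def2-TZVP, in 78 pairs, the order holds at ωB97M-V/def2-TZVP in 75, turns in none and is too close to call in 3; this pair is one of those counted. If a further pair of this class is in question, the gap at ωB97M-V/def2-TZVP is usually found within 0.4 kcal/mol of the gap at M06-2X/def2-TZVP; a barrier by itself moves by 0.6 kcal/mol in the median, at least twice as far as a gap (0.2 kcal/mol); these numbers are on the change of level alone, not on how true either level is. Worked on this pair: a move of 0.1 kcal/mol, within the allowance of 0.4 kcal/mol; the formyl member has the lower barrier at M06-2X/def2-TZVP and at ωB97M-V/def2-TZVP alike: the order holds.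

How often such an estimate holds was counted on some computed cases of the class; for further cases it may hold less often.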